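Which bonds are made and broken in the step `COC[N:8]([C:3](C)=[O:6])[Si:2](C)(C)C>>COC/[N:8]=[C:3](\C)[O:6][Si:2](C)(C)C`, and what stands at the reacting atoms on each side?

The bond Si2-O6 has to be made and the bond Si2-N8 has to be broken. The step drawn here, read from left to right, is a 1,3-shift of a silyl group from nitrogen to oxygen.

The reactant is an amide whose nitrogen, N8, carries three substituents: a methoxymethyl group, joined through its methylene carbon; an acetyl group, joined through the carbonyl carbon C3; and a trimethylsilyl group, joined through Si2. C3 bears a methyl group and is double-bonded to O6, which has no other partner. The product is a silyl imidate. In it, O6 is the bridge between C3 and Si2, and N8 has two partners, the methylene carbon and C3. C3 is bonded to N8, O6 and its methyl carbon. The C3-O6 bond drops to a single bond. The N8-C3 bond rises to a double bond. Si2 has four partners on each side: three methyl carbons and one further atom, which is N8 in the reactant and O6 in the product.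

Each reaction energy is taken between the reactant and the product, each at its lowest located minimum; electronic energies in the gas phase are used throughout; the geometries come from B3LYP-D3(BJ)/def2-SVP and stay the same at both levels. From B3LYP-D3(BJ)/def2-SVP to ωB97M-V/def2-TZVP this step's reaction energy goes from 6.6 kcal/mol to 4.3 kcal/mol; the shift is -2.3 kcal/mol. Over 198 counted steps of this class, the same change of level shifts the reaction energy by -1.7 kcal/mol in the median, by -2.9 kcal/mol to -1.3 kcal/mol in eight of ten; among those counted, this step lies inside that span. As to a further step of the class, take 1.7 kcal/mol off its reaction energy at B3LYP-D3(BJ)/def2-SVP to estimate the one at ωB97M-V/def2-TZVP; the margin is 1.2 kcal/mol, as far as that span reaches from the median; the margin is on the shift between the two levels alone, not on how accurate either level is. On this step: 6.6 kcal/mol less 1.7 kcal/mol gives 4.9 kcal/mol; the value computed at ωB97M-V/def2-TZVP is 4.3 kcal/mol, a gap of 0.6 kcal/mol, inside the margin.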